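`CCO[C:3](C)=[CH2:7].C[C:9](=[O:10])[O:5][OH:2]`

Three bonds have to be made in this step and two broken. C7-O2 forms and C3-O2 forms, closing a three-membered ring on what was the double bond of `CCO[C:3](C)=[CH2:7]`; H2-O10 forms on the carbonyl oxygen of `C[C:9](=[O:10])[O:5][OH:2]`. O2-H2 breaks and O2-O5 breaks. The products are `CCO[C@:3]1(C)[CH2:7][O:2]1` and `C[C:9](=[O:5])[OH:10]`. As drawn, C7-C3 drops to a single bond, and within the departing acid the two carbon-oxygen bonds at C9 exchange their roles. All of this passes through one saddle point.

How high does that saddle point lie, and how does the answer depend on the quantity that is quoted? A convention is needed at the outset: barriers are counted from the separated molecules; unless something else is named they are given in electronic energy, in the gas phase, at ωB97M-V/def2-TZVP//B3LYP-D3(BJ)/def2-SVP. Under it the calculation gives a barrier in electronic energy above the separated molecules at ωB97M-V/def2-TZVP//B3LYP-D3(BJ)/def2-SVP in the gas phase that comes to 20.7 kcal/mol.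

The kind of energy is varied next. With vibrational zero-point terms included, the same saddle point has a barrier in electronic energy with zero-point energy above the separated molecules at ωB97M-V/def2-TZVP//B3LYP-D3(BJ)/def2-SVP in the gas phase that comes to 20.8 kcal/mol. The thermal correction leads to a barrier in enthalpy above the separated molecules at ωB97M-V/def2-TZVP//B3LYP-D3(BJ)/def2-SVP in the gas phase that comes to 20.9 kcal/mol. The free energy of activation is the difference in Gibbs energy between the saddle point and its reference state, with thermal and entropic contributions included at a stated temperature and standard state. In its plain harmonic form the computed result is a barrier in free energy (harmonic, 1 atm) above the separated molecules at ωB97M-V/def2-TZVP//B3LYP-D3(BJ)/def2-SVP in the gas phase that comes to 31.7 kcal/mol. On the size of this correction, going from electronic energy to free energy (harmonic, 1 atm) at B3LYP-D3(BJ)/def2-SVP in the gas phase raises the barrier, counted from the separated molecules, by 10.9 kcal/mol. Treating the low-frequency modes differently yields a barrier in free energy (low modes after Grimme, 1 atm) above the separated molecules at ωB97M-V/def2-TZVP//B3LYP-D3(BJ)/def2-SVP in the gas phase that comes to 33.1 kcal/mol. Changing the standard state as well produces a barrier in free energy (low modes after Grimme, 1 M) above the separated molecules at ωB97M-V/def2-TZVP//B3LYP-D3(BJ)/def2-SVP in the gas phase that comes to 31.2 kcal/mol.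

What do other levels of theory make of the same structures? Side by side, on the geometries optimised at B3LYP-D3(BJ)/def2-SVP, the saddle point's and those of the minima on both sides, the barrier in electronic energy above the separated molecules in the gas phase comes to 8.2 kcal/mol at B3LYP-D3(BJ)/def2-SVP, 9.9 kcal/mol at B3LYP-D3(BJ)/def2-TZVP, 12.3 kcal/mol at PBE0-D3(BJ)/def2-SVP, 19.9 kcal/mol at ωB97X-D/def2-TZVP and 20.7 kcal/mol at ωB97M-V/def2-TZVP. Against the level of the geometry itself, in electronic energy in the gas phase, the change from B3LYP-D3(BJ)/def2-SVP to B3LYP-D3(BJ)/def2-TZVP//B3LYP-D3(BJ)/def2-SVP raises the barrier, counted from the separated molecules, by 1.7 kcal/mol. With the other hybrid functional, in electronic energy in the gas phase, the change from B3LYP-D3(BJ)/def2-SVP to PBE0-D3(BJ)/def2-SVP//B3LYP-D3(BJ)/def2-SVP raises the barrier, counted from the separated molecules, by 4.1 kcal/mol. For a range-separated functional, in electronic energy in the gas phase, the change from B3LYP-D3(BJ)/def2-SVP to ωB97X-D/def2-TZVP//B3LYP-D3(BJ)/def2-SVP raises the barrier, counted from the separated molecules, by 11.7 kcal/mol.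

The medium comes last, with two continuum models for each of two solvents. For acetonitrile, going from the gas phase to a conductor-like polarizable continuum model of acetonitrile at B3LYP-D3(BJ)/def2-SVP, in electronic energy, lowers the barrier, counted from the separated molecules, by 1.9 kcal/mol. With the second model, going from the gas phase to the SMD (solvation model based on density) continuum model of acetonitrile at B3LYP-D3(BJ)/def2-SVP, in electronic energy, moves the barrier, counted from the separated molecules, by 0.7 kcal/mol, which counts as about the same. For toluene, going from the gas phase to a conductor-like polarizable continuum model of toluene at B3LYP-D3(BJ)/def2-SVP, in electronic energy, moves the barrier, counted from the separated molecules, by 0.9 kcal/mol, which counts as about the same. Finally, going from the gas phase to the SMD (solvation model based on density) continuum model of toluene at B3LYP-D3(BJ)/def2-SVP, in electronic energy, moves the barrier, counted from the separated molecules, by 0.0 kcal/mol, which counts as about the same.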